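`[CH:6]#[N+:8][NH-:4].O=[N+]([O-])c1ccc(C[C:7]#[CH:3])cc1`

Two bonds have to be made, C6-C3 and N4-C7, and neither may be taken for granted. Trust the drawing alone to begin with: `[CH:6]#[N+:8][NH-:4].O=[N+]([O-])c1ccc(C[C:7]#[CH:3])cc1>>O=[N+]([O-])c1ccc(C[c:7]2[nH:4][n:8][cH:6][cH:3]2)cc1`. Read it atom by atom. In `[CH:6]#[N+:8][NH-:4]` the carbon C6 carries one hydrogen and is triply bonded to N8, which bears the positive formal charge; N8 is singly bonded to N4, which bears the negative formal charge and one hydrogen. In `O=[N+]([O-])c1ccc(C[C:7]#[CH:3])cc1` the terminal carbon C3 carries one hydrogen and is triply bonded to C7; C7 is joined to a methylene group, and that group to a benzene ring with a nitro group para to it. The labels fix the pairing: C6 meets C3, and N4 meets C7. In `O=[N+]([O-])c1ccc(C[c:7]2[nH:4][n:8][cH:6][cH:3]2)cc1` the atoms N4, C7, C3, C6 and N8 stand in one five-membered ring, with a hydrogen on N4 and the methylene group on C7. The drawn charges on N8 and N4 are gone from that ring. Three existing bonds belong to the ring as well: N8-N4, C6-N8 and C3-C7. The nitro group and the benzene ring carry no labels and stand alike on both sides.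

As drawn, from left to right, this step is a 1,3-dipolar cycloaddition of a nitrile imine to an alkyne.

Every number needs its terms: energies are given in electronic energy at B3LYP-D3(BJ)/def2-SVP in the gas phase and a barrier is counted from the complex of the two partners, unless something else is named. For the bonds, bond orders are Wiberg bond orders in the IAO basis and charges are IAO charges.

Where on the path does the transition state lie? The transition state lies at 21% of the stretch of the path in which the bonds change. How far apart are C6 and C3 there, and N4 and C7? 21% into the stretch of the path in which the bonds change, the electronic energy at B3LYP-D3(BJ)/def2-SVP in the gas phase stands at 10.5 kcal/mol above the complex of the two partners; C6-C3 is 2.28 Å long (bond order 0.25), N4-C7 is 2.46 Å long (0.18). How high is that climb? The calculation gives a 10.5 kcal/mol barrier at B3LYP-D3(BJ)/def2-SVP in the gas phase, in electronic energy, above the complex of the two partners, beside a 12.2 kcal/mol barrier at ωB97M-V/def2-TZVP//B3LYP-D3(BJ)/def2-SVP in the gas phase, in electronic energy, above the complex of the two partners. How far have the two forming bonds come at this transition state? Early or late is judged here by the bond orders: on average the two forming bonds have come 17% of their way at the transition state (early under 40%, late over 60%), which makes it early; the place on the way, in per cent of the stretch, is a second measure. The path has a single stage.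

Then what of C6-C3 and N4-C7, the two bonds on trial, towards the close of the stretch? 98% into the stretch of the path in which the bonds change, the electronic energy at B3LYP-D3(BJ)/def2-SVP in the gas phase stands at 94.8 kcal/mol below the complex of the two partners; C6-C3 is 1.45 Å long (bond order 1.26), N4-C7 is 1.47 Å long (1.16). The path goes on beyond the point at 98% of that stretch: the energy there is still 9.6 kcal/mol above the minimum at the product end of the path. In the calculation, the step carries a -104.4 kcal/mol reaction energy at B3LYP-D3(BJ)/def2-SVP in the gas phase, in electronic energy, between the minima at the two ends of the path.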